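To make and break in `CCOC(=O)C(C)(C)[C:5]#[CH:3].C[S:6][OH:9]>>CCOC(=O)C(C)(C)[C:5](=[CH2:3])[S@:6](C)=[O:9]`: C3-H9 and C5-S6 form, O9-H9 breaks. As drawn, from left to right, this step is a syn addition of a sulfenic acid to an alkyne over five centres, giving the vinyl sulfoxide. Reading the left side, the alkyne is terminal: C3 carries one hydrogen of its own, and C5 is joined to a quaternary carbon that bears two methyl groups and the ethyl ester group. The sulfenic acid is a small molecule, with a methyl group on S6, and S6 joined to O9, which carries H9. Both incoming partners end up on the two carbons of the triple bond: the former H9 on C3, S6 on C5. On the right side, C3-C5 is a double bond, and C3 is a methylene end bearing the former H9 beside its own hydrogen. C5 now bears S6 next to the quaternary carbon. S6 bears the methyl group, C5 and O9, with the sulfur-oxygen bond drawn double, and it is drawn as a stereocentre with a defined configuration. Measured from the separated molecules, the two barriers share one level, B3LYP-D3(BJ)/def2-SVP in the gas phase, which also gave geometries and harmonic frequencies; in this class two molecules meet at the saddle point. To the electronic barrier is added the change in zero-point energy, the energy that a molecule's vibrations keep even at absolute zero. For this step the calculation gives 3.9 kcal/mol in electronic energy and 2.6 kcal/mol with zero-point energy: its correction is -1.3 kcal/mol. Four in five corrections among 338 counted steps of this class fall between -1.6 kcal/mol and -0.7 kcal/mol; the median is -1.3 kcal/mol; the step told here lies inside that range. Taking 1.3 kcal/mol off the electronic barrier of each of these steps gave the one with zero-point energy to within 0.6 kcal/mol in at least four cases in five: the margin to keep. Here: 2.6 kcal/mol with the median correction, 2.6 kcal/mol by the calculation: 0.0 kcal/mol apart, inside the margin.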